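On seeing `C=[C:9]([O:1]O)[C:2](=C)[C:4](C)=O` set beside `C[C:4](=O)[O:1]O` and `C=[C:9]=[C:2]=C`, the forecaster pictured a ring of four reacting atoms as the first thing to reckon with. The forecaster reasoned that the two bonds to be broken are strong, because each is attached to an unsaturated carbon. It reasoned that the cumulene among the products would be costly and that the new carbon-oxygen bond would repay only part of that cost. A four-centre arrangement should overlap poorly, the forecaster argued, and that should add to the barrier. The forecaster thought that the acyl carbon is electrophilic and that the oxygen has a lone pair to offer, so it expected the new bond to be advanced at the saddle point. The vinylic carbon-oxygen bond should be stretched there, the forecaster judged, but it expected the ring to limit how wide that gap could open. With the products expected to lie above the reactant, the forecaster concluded that the transition state would be late.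

What can be read off the drawings alone? C4-O1 forms, C4-C2 breaks and C9-O1 breaks. The acetyl carbon C4 is bonded to C2 in the reactant and to O1 in the peroxy acid. The reacting atoms C4, C2, C9 and O1 make up a ring of four at the transition state. Everything beyond that needs numbers, and numbers need a stated origin.

The energies are electronic energies at B3LYP-D3/TZVP in the gas phase, each side as the set optimised it, each molecule on its own: the energies and the saddle point come from the RGD1 data set, which assigned the saddle point to this reaction with a trained classifier and reports no path followed from it at a DFT level. Ours are the bond orders (Wiberg, IAO basis) and the IAO charges, at B3LYP-D3(BJ)/def2-SVP on the set's geometries.

How close has O1 come to C4? The optimised saddle point has a C4-O1 distance of 1.60 Å at the transition state. On that contact, the forecast of 1.75 Å for C4-O1 came out 0.15 Å too long, which counts as a hit. How wide is the gap between C9 and O1? Here the geometry shows a C9-O1 distance of 2.23 Å. The forecast of 2.00 Å for C9-O1 came out 0.23 Å too short. The third side of the ring is the carbon-carbon bond to the acetyl group, and the structure has a C4-C2 distance of 1.70 Å.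

Lengths alone do not say what share of each change is done. In bond-order terms, C9-O1 has made 81% of its change in bond order, and C4-O1 has made 60% of its change in bond order. For the remaining bond, C4-C2 has made 33% of its change in bond order. Comparing the two breaking bonds directly, the bond order of C9-O1 at the transition state, 0.19, is smaller than that of C4-C2, 0.64. The fourth side of the ring, between the two vinylic carbons, carries a C9-C2 bond order of 1.38 at the transition state. How even are these changes? The analysis yields a synchronicity of 0.78 at the transition state. One figure for all three: on average the three forming and breaking bonds stand at 58% of their change in bond order at the transition state. As to where the saddle point stands between the two sides, the blind forecast that the transition state would be late does not hold: this is a central transition state.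

What remains is the energy. Between reactant and products the calculation finds a 23.1 kcal/mol reaction energy. For the back reaction there is a 47.4 kcal/mol reverse barrier above the separate products. In the forward direction the saddle point gives a barrier above the reactant that comes to 70.5 kcal/mol. Against that height, the blind forecast of 90.0 kcal/mol for the barrier came out 19.5 kcal/mol too high.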